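Both paths start from the same two molecules. One is `C1CC1[C:7]#[N+:5][O-:4]`, a linear chain of C7, N5 and O4 with a cyclopropyl ring on C7. As drawn, N5 has a formal positive charge, O4 a formal negative charge, and C7-N5 is a triple bond. The other is `N#C/[CH:1]=[CH:8]/Cl`, whose double bond joins C1, the carbon with the cyano group, to C8, the carbon with the chlorine.

What do the two paths have in common? Each joins the two ends of the chain, C7 and O4, to the two carbons of the double bond. Two new bonds form in the same step, and at the transition state the reacting atoms form a ring of five atoms. In the drawn products, C1-C8 drops to a single bond and C7-N5 drops to a double bond.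

Where do they part? The chain can lie across the double bond in two ways. On the path named cyano-bearing carbon at oxygen, the reaction is `C1CC1[C:7]#[N+:5][O-:4].N#C/[CH:1]=[CH:8]/Cl>>N#C[C@H:1]1[O:4][N:5]=[C:7](C2CC2)[C@@H:8]1Cl`: C7-C8 forms and O4-C1 closes the ring, giving `N#C[C@H]1ON=C(C2CC2)[C@@H]1Cl`. On the path named cyano-bearing carbon at carbon, the reaction is `C1CC1[C:7]#[N+:5][O-:4].N#C/[CH:1]=[CH:8]/Cl>>N#C[C@H:1]1[C:7](C2CC2)=[N:5][O:4][C@@H:8]1Cl`: C7-C1 forms and O4-C8 closes the ring, giving `N#C[C@H:1]1[C:7](C2CC2)=[N:5][O:4][C@@H:8]1Cl`. The two products carry the same groups on the same ring size, with the cyano group and the chlorine exchanged between the positions next to oxygen and next to C7.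

That leaves several questions. How far apart are the joining atoms at each transition state? How high is each barrier? Which pairing has the lower one? And in what do the two transition states differ?

Take the distances. Throughout, the charges are IAO charges and the bond orders are of Wiberg's kind, in the IAO basis, at B3LYP-D3(BJ)/def2-SVP. For the pairing of C7 with C8 and O4 with C1, the optimised structure has 2.10 Å for C7-C8 and 2.31 Å for O4-C1 at the transition state of the cyano-bearing carbon at oxygen path. For the pairing of C7 with C1 and O4 with C8, it has 2.19 Å for C7-C1 and 2.18 Å for O4-C8 at the transition state of the cyano-bearing carbon at carbon path. Do these structures stand nearer the starting molecules or the products? The transition state is early in both paths.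

Now the heights, counted from the common start. Unless something else is named, an energy here is an electronic energy at ωB97M-V/def2-TZVP on geometries from B3LYP-D3(BJ)/def2-SVP in the gas phase, and a barrier is counted from the separated molecules. The calculation finds that going from the cyano-bearing carbon at oxygen path to the cyano-bearing carbon at carbon path lowers the barrier in electronic energy above the separated molecules at ωB97M-V/def2-TZVP//B3LYP-D3(BJ)/def2-SVP in the gas phase by 1.9 kcal/mol, from 13.1 kcal/mol to 11.2 kcal/mol. As for the fork, the cyano-bearing carbon at carbon path is favoured over the cyano-bearing carbon at oxygen path, of the paths computed.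

In what do the transition states differ? The atoms of the chain come first: the two paths are about the same in the charge on C7 and the charge on O4, all at the transition state. The two carbons of the former double bond remain. In the pairing of O4 with C1, the structure has a charge of -0.14 e on C8 at the transition state of the cyano-bearing carbon at oxygen path, beside a charge of -0.17 e on C1. In the pairing of O4 with C8, it has a charge of -0.23 e on C1 at the transition state of the cyano-bearing carbon at carbon path, beside a charge of -0.08 e on C8.

Next come the products. Each holds a ring of five atoms: O4, N5, C7, and the carbons C1 and C8. How do the two reactions compare in energy from start to end? The reaction energy in electronic energy between the separate, relaxed molecules of the two sides at ωB97M-V/def2-TZVP//B3LYP-D3(BJ)/def2-SVP in the gas phase on the cyano-bearing carbon at oxygen path, -44.0 kcal/mol, is higher than that on the cyano-bearing carbon at carbon path, -48.3 kcal/mol.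

One question is left: how far does the gap between the two barriers hang on the level of theory? The barrier in electronic energy above the separated molecules at B3LYP-D3(BJ)/def2-SVP in the gas phase on the cyano-bearing carbon at oxygen path, 8.2 kcal/mol, and that on the cyano-bearing carbon at carbon path, 8.0 kcal/mol, are about the same.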